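Which bonds change in `F[C:9]1=[CH:1][CH2:4][CH:3]=[CH:2][CH2:5]1>>F[c:9]1[cH:1][cH:4][cH:3][cH:2][cH:5]1.[H][H]`, and what barrier does the calculation give for the step? Fluorine sits on C9, the ring carbon next to C5, and C5 is also joined to C2. C4 is joined to C1 and C3, each of which carries one hydrogen. C4 and C5 each carry two hydrogens, and the two that react are H4 on C4 and H5 on C5. As drawn, from left to right, this step is a loss of dihydrogen from a cyclohexa-1,4-diene to an arene. The reactant is a six-membered carbon ring with two double bonds, C1-C9 and C2-C3. C4 and C5 stand opposite each other in the ring, linked through C1 and C9 on one path and through C3 and C2 on the other. H4-C4 and C5-H5 break, and H4-H5 forms as the dihydrogen molecule. C4-C1, C4-C3, C9-C5 and C5-C2, drawn single in the reactant, gain double-bond character. C1-C9 and C2-C3, drawn double there, become bonds of the fluorobenzene ring. All barriers rest on electronic energies from B3LYP-D3(BJ)/def2-SVP; each barrier stands above the reactant at its lowest located minimum; every structure stays as optimised in the gas phase; a solvent model changes the energy alone. This step has a barrier of 50.0 kcal/mol in a conductor-like polarizable continuum model of acetonitrile and one of 50.3 kcal/mol in the SMD (solvation model based on density) continuum model of acetonitrile; the shift with the change of model is +0.3 kcal/mol. Taking the 117 counted steps of the class together, the median shift of the barrier is +0.3 kcal/mol; eight of ten lie between +0.2 kcal/mol and +0.3 kcal/mol; this step, itself counted, lies at the upper edge of that span. As for a further step of this class, the class's rule gives that step's barrier in the SMD model of acetonitrile as the one in the conductor-like model of acetonitrile plus 0.3 kcal/mol, in most cases within 0.1 kcal/mol (so far does the span reach from its median); no error of a continuum model is in that margin, only the spread of the shift. Put to this step, the rule gives 50.0 kcal/mol plus 0.3 kcal/mol, or 50.3 kcal/mol: to the tenth the barrier computed in the SMD model of acetonitrile; had nothing been added, 0.3 kcal/mol would lie between the two.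

How often such an estimate holds was counted on some computed cases of the class; for further cases it may hold less often.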